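Which bonds have to be made and broken to turn the left side of `CC(C)(C)[C-:5]([CH:7]=[CH2:1])[N+:9]#[C:6]C>>CC(C)(C)[C:5]1=[CH:7][CH2:1][C:6](C)=[N:9]1` into the right side, and what are the two molecules? As drawn, from left to right, this step is a 1,5-electrocyclisation of a C-vinyl nitrile ylide. C6-C1 has to be made, and it is the one new bond of the drawing; no two atoms bonded on the left stand apart on the right. C7-C1 drops to a single bond, and C5-C7 rises to a double bond. C6 is triply bonded to N9 on the left and doubly bonded to it on the right.

The reactant is an open chain of five heavy atoms in the order C1, C7, C5, N9, C6. Its vinyl group is attached at C5, with C1 as a terminal methylene and C7 bearing one hydrogen. C5 carries the formal negative charge and a tert-butyl group, N9 carries the formal positive charge, and C6 carries a methyl group. The product is a neutral cyclic imine, whose five-membered ring consists of four carbons and one nitrogen. In this ring, C1 is a methylene between C7 and C6, and N9 stands between C5 and C6.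

The comparison is of electronic energies in the gas phase; one set of geometries, optimised at B3LYP-D3(BJ)/def2-SVP, serves both levels; each reaction energy is taken between the reactant and the product, each at its lowest located minimum. At M06-2X/def2-TZVP this step's reaction energy is -50.3 kcal/mol; at ωB97M-V/def2-TZVP it is -53.7 kcal/mol, a shift of -3.4 kcal/mol. Within the class, over 99 counted steps, the median shift is -3.9 kcal/mol and eight of ten fall between -4.2 kcal/mol and -3.2 kcal/mol; this step is among those counted and lies inside that span. On a further step of the class, take 3.9 kcal/mol off its reaction energy at M06-2X/def2-TZVP to estimate the one at ωB97M-V/def2-TZVP, usually to within 0.7 kcal/mol, as far as that span reaches from the median; the margin is on the shift between the two levels alone, not on how accurate either level is. Worked on this step, -50.3 kcal/mol less 3.9 kcal/mol makes -54.2 kcal/mol, where ωB97M-V/def2-TZVP gives -53.7 kcal/mol; the difference, 0.5 kcal/mol, is inside the margin.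

How often such an estimate holds was counted on some computed cases of the class; for further cases it may hold less often.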